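Let us put the first structure on the board and simply read it: `CCC(O)C(C)C=O`, or with our labels `C[CH2:2][CH:6](O)[CH:8](C)[CH:5]=O`. It is an open chain with an aldehyde at one terminus. The aldehyde carbon is C5, and it hangs on C8, which also carries a methyl group. C8 is bonded to C6, the carbon with the hydroxyl group, and C6 in turn holds an ethyl group whose methylene carbon is C2. There is no ring and no formal charge in the drawing, and every carbon-carbon bond is drawn single.

Our convention, and no finding, settles which of several like atoms carries a label into the next step; apart from that an atom keeps its label through the whole chain. From the first structure to the last, by the labels: C6-C5 and C8-C2 are there at the end and were not at the start; C6-C2 and C8-C5 were there at the start and are not at the end; C2-C5 forms and breaks again on the way.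

What does each of the two steps do to this skeleton, taken one by one? What do the reacting carbons look like at each saddle point, and how high does each saddle point stand?

We take the first step. In step 1 C2-C5 forms and C6-C2 and C8-C5 break. In the calculation the reacting atoms form a ring of four atoms at the transition state: C2, C5, C8 and C6. What does that give? Two molecules, `C/C=C/O` and `CCC=O`, with labels `C/[CH:8]=[CH:6]/O` and `C[CH2:2][CH:5]=O`. In the one, C8 and C6 remain bonded, C6 keeps its hydroxyl group and C8 its methyl group, and C6-C8 rises to a double bond: an enol. In the other, the ethyl group's C2 sits on the aldehyde carbon C5: this is propanal. The chain of the reactant has been cut at two places, and the ethyl group and the formyl group, which stood on either side of the C6 and C8 pair, are now bonded to one another.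

Now we need energies, and with them their terms. A barrier counts from the side before its step, each molecule optimised on its own, and stands, like every energy here, at B3LYP-D3/TZVP in the gas phase; all are electronic energies, without zero-point or thermal corrections. The energies are the RGD1 data set's own, at B3LYP-D3/TZVP; the set tied each saddle point to its reaction by a trained classifier and reports no path followed from any of them at a DFT level; bond orders and charges are ours, at B3LYP-D3(BJ)/def2-SVP on its geometries. For this exchange the calculation finds a barrier of 78.7 kcal/mol for step 1. The two products come with a reaction energy of 19.6 kcal/mol for step 1.

How does the ring of four look at that saddle point? A word on terms: by bond order is meant the Wiberg bond order in the IAO basis, by charge the IAO charge, at B3LYP-D3(BJ)/def2-SVP on the data set's geometries. The optimised geometry has 1.94 Å for C2-C5 and 2.35 Å for C6-C2 and 1.63 Å for C8-C5 at the saddle point of step 1. Beside these lengths we write a bond order of 0.55 for C2-C5, a bond order of 0.24 for C6-C2 and a bond order of 0.78 for C8-C5. The bond that is drawn double in the enol shows a bond order of 1.11 for C6-C8.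

Now the second step, with the enol and propanal as its reactant side. In step 2 C6-C5 and C8-C2 form and C2-C5 breaks. In propanal, as drawn, C2 is bonded to C5; in the enol, C6 and C8 share the double bond. The reacting atoms form a ring of four atoms at this transition state too. The product is one molecule, `CCC(C)C(O)C=O`, with labels `C[CH2:2][CH:8](C)[CH:6](O)[CH:5]=O`. We read it against the two reactants of this step: the formyl carbon C5 now sits on C6, next to the hydroxyl group; the ethyl group's C2 sits on C8, next to the methyl group; and C6-C8 drops to a single bond. Propanal has been taken apart between its carbonyl carbon and its methylene carbon, and its two parts have been added to the two carbons of the enol's double bond.

How high is this one? Computed for the addition is a barrier of 66.7 kcal/mol for step 2. It comes with a reaction energy of -20.5 kcal/mol for step 2. Read in the other direction, the product has a reverse barrier of 87.2 kcal/mol for step 2. And the ring of four? In the optimised geometry we find 1.63 Å for C6-C5 and 2.42 Å for C8-C2 and 2.01 Å for C2-C5 at the saddle point of step 2. With these lengths come a bond order of 0.73 for C6-C5, a bond order of 0.24 for C8-C2 and a bond order of 0.51 for C2-C5. For the enol's double bond we note a bond order of 1.13 for C6-C8.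

The last side is reached. What does the profile look like when we draw both steps on one energy axis?

We have joined these steps, which the data set holds as separate entries: one entry's product side is the next entry's reactant side, and its energies in the two entries agree within 0.05 kcal/mol. The numbers do not say that a molecule would take this road.

On that common axis we mark the saddle point of step 1 lying 78.7 kcal/mol above the starting molecule. Next to it we mark the products of step 1 lying 19.6 kcal/mol above the starting molecule. On ranking the two steps: the largest barrier is step 1's, 78.7 kcal/mol; the largest rise, 86.3 kcal/mol, runs from the starting molecule to step 2's saddle point: judged by electronic energy, no step of this chain is called the slowest. For the two ends of this road: the end of this chain lies about level with the starting molecule: the two differ by 0.9 kcal/mol. As one span on our board: the largest rise from a point of this chain to a later saddle point is 86.3 kcal/mol, from the starting molecule to the saddle point of step 2. The bookkeeping for the second step, line by line: the products of step 1 lie 19.6 kcal/mol above the starting molecule; step 2's barrier is 66.7 kcal/mol; so its saddle point lies 86.3 kcal/mol above the starting molecule. Standing at the enol and propanal and looking in both directions: from the products of step 1 it is 59.1 kcal/mol back over step 1's saddle point and 66.7 kcal/mol on over step 2's: the way back is the lower one. And to complete the drawing: the saddle point of step 2, 86.3 kcal/mol above the starting molecule, is the highest point of this chain.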